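For the step `C[Si](C)(C)C/[C:9](=[C:5](\C)[CH3:6])[CH:1]=[O:3]>>C[Si](C)(C)C/[C:9]([C:5](C)=[CH2:6])=[CH:1]/[OH:3]`, how high is the barrier and what is the reaction energy at each of four levels of theory, with the structures optimised at one of them?

H6-O3 has to form and H6-C6 has to break. H6 starts on the methyl carbon C6, which is attached to C5, and the chain from C5 runs through C9 and C1 to the oxygen O3. In the same step C6-C5 rises to a double bond, C9-C1 rises to a double bond, C5-C9 drops to a single bond and C1-O3 drops to a single bond. C5 keeps its other methyl group, and C9 keeps the trimethylsilylmethyl group. The step drawn here, read from left to right, is a [1,5] sigmatropic shift of hydrogen from a methyl group, cis to the carbonyl group, to the oxygen of an enone or enal, giving a dienol.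

The saddle point and the minima on both sides were optimised at B3LYP-D3(BJ)/def2-SVP in the gas phase, and every other level here is a single point on those structures. Two questions are open: how much energy does this shift of H6 cost, and how does the product stand against the reactant? Unless something else is named, an energy here is an electronic energy at B3LYP-D3(BJ)/def2-SVP in the gas phase, and a barrier is counted from the reactant at its lowest located minimum. For the shift of H6, the calculation finds a barrier above the reactant at its lowest located minimum, in electronic energy at B3LYP-D3(BJ)/def2-SVP in the gas phase that comes to 27.6 kcal/mol. Beside it stands a reaction energy of 10.7 kcal/mol between the reactant and the product, each at its lowest located minimum, in electronic energy at B3LYP-D3(BJ)/def2-SVP in the gas phase.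

What becomes of these two numbers when only the basis set changes? The step now has a barrier above the reactant at its lowest located minimum, in electronic energy at B3LYP-D3(BJ)/def2-TZVP//B3LYP-D3(BJ)/def2-SVP in the gas phase that comes to 28.4 kcal/mol. With it comes a reaction energy of 9.6 kcal/mol between the reactant and the product, each at its lowest located minimum, in electronic energy at B3LYP-D3(BJ)/def2-TZVP//B3LYP-D3(BJ)/def2-SVP in the gas phase. Going from B3LYP-D3(BJ)/def2-SVP to B3LYP-D3(BJ)/def2-TZVP//B3LYP-D3(BJ)/def2-SVP, in electronic energy in the gas phase, moves the barrier, counted from the reactant at its lowest located minimum, by 0.8 kcal/mol, which counts as about the same.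

What does a second functional give on that same basis set? Here the step has a barrier above the reactant at its lowest located minimum, in electronic energy at PBE0-D3(BJ)/def2-TZVP//B3LYP-D3(BJ)/def2-SVP in the gas phase that comes to 26.1 kcal/mol. Its companion is a reaction energy of 8.9 kcal/mol between the reactant and the product, each at its lowest located minimum, in electronic energy at PBE0-D3(BJ)/def2-TZVP//B3LYP-D3(BJ)/def2-SVP in the gas phase. Going from B3LYP-D3(BJ)/def2-SVP to PBE0-D3(BJ)/def2-TZVP//B3LYP-D3(BJ)/def2-SVP, in electronic energy in the gas phase, lowers the barrier, counted from the reactant at its lowest located minimum, by 1.5 kcal/mol.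

One level remains, with a functional and a basis set of its own, and the same two questions go to it. The step there has a barrier above the reactant at its lowest located minimum, in electronic energy at ωB97X-D/6-311+G(d,p)//B3LYP-D3(BJ)/def2-SVP in the gas phase that comes to 30.5 kcal/mol. Beside it stands a reaction energy of 9.7 kcal/mol between the reactant and the product, each at its lowest located minimum, in electronic energy at ωB97X-D/6-311+G(d,p)//B3LYP-D3(BJ)/def2-SVP in the gas phase. Going from B3LYP-D3(BJ)/def2-SVP to ωB97X-D/6-311+G(d,p)//B3LYP-D3(BJ)/def2-SVP, in electronic energy in the gas phase, raises the barrier, counted from the reactant at its lowest located minimum, by 2.9 kcal/mol.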